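In `C[N+:3]([B-:9](F)(F)[CH2:2][C:7](c1c(F)c(F)c(F)c(F)c1F)=[CH2:8])=[CH2:1]>>C[N:3]([B:9](F)F)[CH2:1][CH2:8][C:7](c1c(F)c(F)c(F)c(F)c1F)=[CH2:2]`, two bonds have to change: C8-C1 forms and C2-B9 breaks. Around them the drawn skeleton shifts as well. C7-C2 rises to a double bond, C8-C7 drops to a single bond, and N3-C1 drops to a single bond. N3 carries a formal positive charge and B9 a formal negative one in the reactant, and both are neutral in the product. C7 keeps its pentafluorophenyl ring throughout, B9 keeps its two fluorines, and N3 keeps its methyl group. As drawn, from left to right, this step is a transfer of the allyl group from boron to the imine carbon within the adduct of an allylborane with an imine, over a ring of six, giving an aminoborane.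

What shape do the reacting atoms take at the saddle point? They form a ring of six, running through C1, N3, B9, C2, C7 and C8, and the calculation finds that ring a chair.

How high is the climb to that saddle point? And is its height one number, or does it move with the kind of energy, the level and the medium? A starting convention comes first: here the level is ωB97M-V/def2-TZVP//B3LYP-D3(BJ)/def2-SVP in the gas phase, energies are told in electronic energy and a barrier is measured from the reactant at its lowest located minimum, save where something else is named. On that footing the climb comes out as an 11.1 kcal/mol barrier at ωB97M-V/def2-TZVP//B3LYP-D3(BJ)/def2-SVP in the gas phase, in electronic energy, above the reactant at its lowest located minimum.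

What happens when the kind of energy changes? The saddle point stays the same throughout, and only the way of counting its height is new. With zero-point energy included, the calculation has an 11.4 kcal/mol barrier at ωB97M-V/def2-TZVP//B3LYP-D3(BJ)/def2-SVP in the gas phase, in electronic energy with zero-point energy, above the reactant at its lowest located minimum. Enthalpy gives a 10.7 kcal/mol barrier at ωB97M-V/def2-TZVP//B3LYP-D3(BJ)/def2-SVP in the gas phase, in enthalpy, above the reactant at its lowest located minimum. Free energy comes to a 12.7 kcal/mol barrier at ωB97M-V/def2-TZVP//B3LYP-D3(BJ)/def2-SVP in the gas phase, in free energy (harmonic, 1 atm), above the reactant at its lowest located minimum.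

The vibrations can be handled in another way. The treatment of low modes after Grimme gives each vibration an entropy between that of a harmonic oscillator and that of a free rotor, nearer the rotor the softer the vibration, while zero-point energy and enthalpy stay harmonic. Handled that way, the free energy comes to a 12.3 kcal/mol barrier at ωB97M-V/def2-TZVP//B3LYP-D3(BJ)/def2-SVP in the gas phase, in free energy (low modes after Grimme, 1 atm), above the reactant at its lowest located minimum.

Does the standard state touch these numbers? The other standard state gives a 12.7 kcal/mol barrier at ωB97M-V/def2-TZVP//B3LYP-D3(BJ)/def2-SVP in the gas phase, in free energy (harmonic, 1 M), above the reactant at its lowest located minimum. With the low modes treated as above, it gives a 12.3 kcal/mol barrier at ωB97M-V/def2-TZVP//B3LYP-D3(BJ)/def2-SVP in the gas phase, in free energy (low modes after Grimme, 1 M), above the reactant at its lowest located minimum.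

Now the method, with the structures held still. Level after level on the same structures (the saddle point and the minima on both sides, from B3LYP-D3(BJ)/def2-SVP), the barrier in electronic energy above the reactant at its lowest located minimum in the gas phase reads 7.1 kcal/mol at B3LYP-D3(BJ)/def2-SVP, 6.5 kcal/mol at B3LYP-D3(BJ)/6-31G(d), 8.0 kcal/mol at M06-2X/6-31G(d), 5.2 kcal/mol at PBE0-D3(BJ)/def2-SVP and 11.1 kcal/mol at ωB97M-V/def2-TZVP. Each of these can be set beside the level of the geometry itself. With B3LYP-D3(BJ)/def2-SVP as the reference, B3LYP-D3(BJ)/6-31G(d)//B3LYP-D3(BJ)/def2-SVP moves the barrier, counted from the reactant at its lowest located minimum, by no more than 0.6 kcal/mol, in electronic energy in the gas phase: the two values count as about the same. With B3LYP-D3(BJ)/def2-SVP as the reference, M06-2X/6-31G(d)//B3LYP-D3(BJ)/def2-SVP moves the barrier, counted from the reactant at its lowest located minimum, by no more than 0.9 kcal/mol, in electronic energy in the gas phase: the two values count as about the same. With B3LYP-D3(BJ)/def2-SVP as the reference, PBE0-D3(BJ)/def2-SVP//B3LYP-D3(BJ)/def2-SVP gives a barrier, counted from the reactant at its lowest located minimum, that is 1.9 kcal/mol lower, in electronic energy in the gas phase.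

What does a surrounding continuum do to the climb? The calculation tries two solvents, each with two models. The barrier, counted from the reactant at its lowest located minimum, rises by 2.1 kcal/mol on the way from the gas phase into a conductor-like polarizable continuum model of acetonitrile, at B3LYP-D3(BJ)/def2-SVP, in electronic energy, and the barrier, counted from the reactant at its lowest located minimum, rises by 1.8 kcal/mol on the way from the gas phase into the SMD (solvation model based on density) continuum model of acetonitrile, at B3LYP-D3(BJ)/def2-SVP, in electronic energy. The barrier, counted from the reactant at its lowest located minimum, rises by 1.2 kcal/mol on the way from the gas phase into a conductor-like polarizable continuum model of toluene, at B3LYP-D3(BJ)/def2-SVP, in electronic energy, and the barrier, counted from the reactant at its lowest located minimum, moves by 0.9 kcal/mol on the way from the gas phase into the SMD (solvation model based on density) continuum model of toluene, at B3LYP-D3(BJ)/def2-SVP, in electronic energy: the two values count as about the same.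

Where does the step lead? It ends at a -20.7 kcal/mol reaction energy at ωB97M-V/def2-TZVP//B3LYP-D3(BJ)/def2-SVP in the gas phase, in electronic energy, between the minima at the two ends of the path. It also shows a -19.9 kcal/mol reaction energy at B3LYP-D3(BJ)/def2-SVP in the gas phase, in electronic energy, between the minima at the two ends of the path.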